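A: On seeing `C1/C(=N\NC(=S)N)c2c(ccc(c2)/[NH+:9]=[C:1](\C)c2ccc(F)cc2)S(=O)(C1)=O.[nH:8]1[c:4]([cH:6]cc1)C.c1cccc(OP(=O)(Oc2ccccc2)[O-])c1>>c1c(ccc([C@:1](C)([NH:9]c2cc3c(S(=O)(=O)CC/C3=N\NC(=S)N)cc2)[C@@H:6]2C=C[NH+:8]=[C:4]2C)c1)F.O=P([O-])(Oc1ccccc1)Oc1ccccc1` the forecaster thought of a tight ion pair, with the phosphate anion sitting on the N9 proton.

B: What would that do to C1?

A: The forecaster reasoned that it would strongly damp the electrophilicity of C1. It pictured the phosphate bridging to the proton on N8 as well. That bifunctional binding should lower the barrier appreciably.

B: And the attacking atom?

A: Attack through C6 should be less favourable than attack through the alpha position, since the resulting cation would be less delocalised. The forecaster thought the methyl group on C4 would help by stabilising the charge there. Forming a quaternary centre at C1 should add a further cost.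

B: Uphill or downhill?

A: The forecaster expected the step to be uphill or close to thermoneutral, since the ring would give up its aromatic character. That should mean a fairly late transition state. The forming C1-C6 bond would then be slightly shorter than in a very early addition.

B: Now the calculation. What is the step?

A: The drawing shows an addition of an indole or pyrrole to an iminium ion, with a phosphate beside both.

B: On what footing do the numbers stand?

A: Both energies and geometries were obtained with OrbMol v2, a neural network potential. Values are gas-phase free energy (Grimme's treatment of low modes, at 298 K and 1 atm), measured from the reactant-side minimum, unless noted; at the start of the path the molecules form a single complex.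

B: Which bonds must change, and how far have they come at the transition state?

A: The Wiberg bond orders come from GFN2-xTB. In the drawn structures C1-C6 forms as a new bond, C1-N9 falls to a single bond and C4-N8 gains double-bond character. In the product N8 carries the formal charge and N9 carries none. The saddle point shows C1-C6 with a bond order of 0.50 in the transition structure, beside C1-N9 with a bond order of 1.23. Within the ring it shows C6-C4 with a bond order of 1.18 and C4-N8 with a bond order of 1.47.

B: What about the energies?

A: This step carries a 16.2 kcal/mol reaction energy, from one end of the path to the other, the products lying together as an ion pair.

B: How high is the saddle point?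

A: The calculation yields a barrier of 19.9 kcal/mol. The blind guess of 17.0 kcal/mol for the barrier lay 2.9 kcal/mol too low. The path was traced from a single starting conformer.

B: And the forming bond itself?

A: The optimised structures show C1-C6 measuring 1.61 Å at the path's product end and C1-C6 measuring 1.94 Å in the transition structure. The guess of 2.10 Å for C1-C6 was 0.16 Å too long. The potential aims to copy ωB97M-V with def2-TZVPD. To agree with DFT on similar steps, the energy of the saddle point was raised by four tenths of a kcal/mol.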